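The job in `N#CC[N:8]=[N+:6]=[N-:1].CC(=O)[C:9]#[CH:3]>>CC(=O)[c:9]1[n:8](CC#N)[n:6][n:1][cH:3]1` is to make two new bonds, N8-C9 and N1-C3, and to take bond order out of two others, N6-N1 and C9-C3. The step drawn here, read from left to right, is a 1,3-dipolar cycloaddition of an azide to an alkyne.

Start with the azide `N#CC[N:8]=[N+:6]=[N-:1]`. Its three nitrogens run in a chain: N8 at the inner end, N6 in the middle with the formal plus charge, N1 at the free end with the formal minus charge. N8 is the one nitrogen of the three with a substituent, a methylene carbon that carries a cyano group. So the nitrogen that has to bond to C9 is also the one that carries the cyanomethyl arm.

Now the alkyne `CC(=O)[C:9]#[CH:3]`. C9 and C3 are the two carbons of the triple bond. C9 carries a carbonyl carbon with a methyl group on it, so a methyl ketone sits directly on the alkyne. C3 is the terminal carbon and carries its one hydrogen.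

Put the labels side by side and the connections are plain. N8 goes to C9 and N1 goes to C3, so each end of the azide chain meets one alkyne carbon and the chain closes on itself. Nothing leaves, and every atom of both partners is still there at the end.

The product `CC(=O)[c:9]1[cH:3][n:1][n:6][n:8]1CC#N` has a five-membered ring made of three nitrogens and two carbons. In that ring, N6-N1 and C9-C3 both remain as ring bonds, each having given up bond order on the way. The ketone stays on C9 and the cyanomethyl arm stays on N8. These two ring atoms are neighbours, so the two substituents end up side by side on the ring. C3 keeps its hydrogen, and N6 and N1 carry no substituent at all. The ketone carbon is bonded straight to C9, while on the azide side the methylene stands between N8 and the cyano group.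

A bond's progress is the share made of its change in Wiberg bond order from end to end of the path; the energies, electronic, in the gas phase, at B3LYP-D3(BJ)/def2-SVP, count from the complex of the two partners. 18.3 kcal/mol up to the saddle point, -69.9 kcal/mol from end to end of the path. The saddle point in numbers: N8-C9 2.16 Å (bond order 0.27) and N1-C3 2.22 Å (bond order 0.29). There the two forming bonds have come 22% of their way on the mean; in its class, 145 steps computed alike, the median is 22% and eight of ten lie between 21% and 24%: this step lies at that median. Up to a reaction energy of -66.6 kcal/mol, their median, these steps make up the more downhill half, with saddle points at a median of 21%; the other half at 22%: within a point of each other: in this class the two halves do not part; this step is of the more downhill half. Three classes computed alike, in the order of their median reaction energies, each with that median and with the median of how far the bonds have come at its saddle points: this step's class, 145 steps: -66.6 kcal/mol, 22%; a propargyl Claisen-type [3,3]-sigmatropic rearrangement to an allene, 120 steps: -24.9 kcal/mol, 38%; a loss of carbon dioxide from a 1,3,4-oxathiazol-2-one to a nitrile sulfide, 44 steps: +8.6 kcal/mol, 62%. Within 2 points of the median of this step's class: there lie eight of ten or more of its steps, and so much a next step of the class has to allow for.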